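`C=C/[C:8](C(=O)N(C)C)=[CH:3]\[CH:1]=[CH:6]/[CH3:5]`

The question is how high the barrier of the step below stands, and how far that number differs between three levels of theory.

The chain of the reactant runs from C8, which carries a vinyl group and the dimethylamide group, through C3, C1 and C6, each with a single hydrogen, to C5, the carbon of a terminal methyl group, one of whose hydrogens is named H5. The step as drawn is `C=C/[C:8](C(=O)N(C)C)=[CH:3]\[CH:1]=[CH:6]/[CH3:5]>>C=C[C@@H:8](C(=O)N(C)C)/[CH:3]=[CH:1]\[CH:6]=[CH2:5]`. The step drawn here, read from left to right, is a [1,5]-sigmatropic hydrogen shift.

Reading the two sides against each other, H5-C8 forms and H5-C5 breaks. Along the chain, C5-C6 rises to a double bond, and C1-C3 rises to a double bond. C6-C1 drops to a single bond, and C3-C8 drops to a single bond. In the product C8 carries the former H5 beside the vinyl group and the dimethylamide group, and C5 is a methylene end.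

The saddle point and the minima on both sides were optimised at B3LYP-D3(BJ)/def2-SVP. Two further levels, B3LYP/def2-SVP and PBE0-D3(BJ)/def2-TZVP, are single points on those geometries. How high does the saddle point stand above the reactant at the geometry's own level? What reaction energy comes with it? How far does each number differ at the other two levels?

What follows is electronic energy at B3LYP-D3(BJ)/def2-SVP in the gas phase, with each barrier counted from the reactant at its lowest located minimum, wherever nothing else is named. Moving H5 from C5 to C8 costs a barrier of 41.6 kcal/mol at B3LYP-D3(BJ)/def2-SVP in the gas phase, in electronic energy, above the reactant at its lowest located minimum. The step as a whole carries a reaction energy of 8.7 kcal/mol at B3LYP-D3(BJ)/def2-SVP in the gas phase, in electronic energy, between the reactant and the product, each at its lowest located minimum.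

Now the single points. With the dispersion term left out, the calculation has a barrier of 44.4 kcal/mol at B3LYP/def2-SVP//B3LYP-D3(BJ)/def2-SVP in the gas phase, in electronic energy, above the reactant at its lowest located minimum. That same single point carries a reaction energy of 8.9 kcal/mol at B3LYP/def2-SVP//B3LYP-D3(BJ)/def2-SVP in the gas phase, in electronic energy, between the reactant and the product, each at its lowest located minimum. At B3LYP-D3(BJ)/def2-SVP, in electronic energy, the D3(BJ) dispersion term lowers the barrier, counted from the reactant at its lowest located minimum, by 2.8 kcal/mol.

The remaining single point yields a barrier of 40.9 kcal/mol at PBE0-D3(BJ)/def2-TZVP//B3LYP-D3(BJ)/def2-SVP in the gas phase, in electronic energy, above the reactant at its lowest located minimum. Beside it stands a reaction energy of 8.2 kcal/mol at PBE0-D3(BJ)/def2-TZVP//B3LYP-D3(BJ)/def2-SVP in the gas phase, in electronic energy, between the reactant and the product, each at its lowest located minimum. Set against B3LYP-D3(BJ)/def2-SVP, PBE0-D3(BJ)/def2-TZVP//B3LYP-D3(BJ)/def2-SVP moves the barrier, counted from the reactant at its lowest located minimum, by 0.7 kcal/mol: the two values count as about the same; both barriers are in electronic energy in the gas phase.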